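As drawn, `[CH:6]#[N+:7][CH2-:2].C/[CH:8]=[N:3]/c1ccc([N+](=O)[O-])cc1>>C[C@@H:8]1[CH:6]=[N:7][CH2:2][N:3]1c1ccc([N+](=O)[O-])cc1` has a methyl group and a hydrogen on C8 of the imine and a para-nitrophenyl group on N3, while the ylide bears one hydrogen on C6 and two on C2. The step drawn here, read from left to right, is a 1,3-dipolar cycloaddition of a nitrile ylide to an imine. The left side holds two molecules. The first, `[CH:6]#[N+:7][CH2-:2]`, is a chain of three heavy atoms, C6, N7 and C2 in that order, with a carbon-nitrogen triple bond at the C6 end. N7 carries the formal positive charge and the methylene carbon C2 the formal negative one. The second, `C/[CH:8]=[N:3]/c1ccc([N+](=O)[O-])cc1`, has its double bond between C8 and N3, drawn with the methyl group and the aryl ring on opposite sides of it. The right side is one molecule, `C[C@@H:8]1[CH:6]=[N:7][CH2:2][N:3]1c1ccc([N+](=O)[O-])cc1`. It is a five-membered ring of three carbons and two nitrogens. The ring runs C8, C6, N7, C2, N3 and back to C8. Two bonds form: C6-C8 joins one end of the ylide chain to the imine carbon, and C2-N3 joins the other end to the imine nitrogen. No bond is lost outright. C8-N3 drops to a single bond, and the triple bond of the ylide appears in the product as the ring's one double bond. The new ring carries no formal charge. C8 is now a stereocentre with four different groups, drawn in one defined configuration. Throughout this class two molecules become one; energies, geometries and harmonic frequencies alike come from B3LYP-D3(BJ)/def2-SVP, gas phase; a reaction energy here is the product side's energy less the reactant side's, taken between the separate, relaxed molecules of the two sides; each species counts as an ideal gas at 1 atm, 298.15 K. This step has an electronic reaction energy of -66.4 kcal/mol; in free energy it stands at -46.4 kcal/mol: a correction of +20.0 kcal/mol. By itself the entropy term is +14.9 kcal/mol: of two molecules' translation and rotation only one molecule's is left in the product; the remaining +5.1 kcal/mol of the correction comes from zero-point energy and thermal enthalpy. Leaving the class aside and counting all 22,021 computed steps in which two molecules become one, none larger than 28 non-hydrogen atoms, the corrections centre on a median of +18.1 kcal/mol, with four in five between +16.1 kcal/mol and +19.7 kcal/mol; where no class is known, add 18.1 kcal/mol to the electronic reaction energy and keep a margin of 2.0 kcal/mol. The margin is too narrow for some kinds of joining, though, whose correction is only about 15 kcal/mol. In this one class 45 steps are counted: median correction +19.3 kcal/mol, four fifths of them between +18.7 kcal/mol and +20.1 kcal/mol; the step told here stands inside that range. Knowing the class sharpens the estimate: add 19.3 kcal/mol to the electronic reaction energy of a further step to reach the one in free energy, margin 0.8 kcal/mol (how far that range reaches from its median); both margins are on the correction between the two kinds of energy, neither on the level's own error. On this step the coarser rule gives -48.3 kcal/mol against -46.4 kcal/mol computed: 1.9 kcal/mol apart, inside the coarser rule's margin of 2.0 kcal/mol. The class's rule yields -66.4 kcal/mol plus 19.3 kcal/mol, that is -47.1 kcal/mol, and leaves 0.7 kcal/mol to the computed -46.4 kcal/mol: inside the class's margin of 0.8 kcal/mol; on this step the class's rule is the closer of the two.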